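`C[C:9](C)=[N:5]O[CH:3]=[O:4]`

Which bonds change when this oxime ester closes on itself, and how high is the barrier of the step? As drawn, C9 carries two methyl groups and a double bond to N5, N5 is single-bonded to an oxygen, that oxygen leads on to C3, and C3 carries one hydrogen and a double bond to O4: `C[C:9](C)=[N:5]O[CH:3]=[O:4]>>C[C:9]1(C)[O:4][C@H:3]2O[N:5]21`. In this step a carbon-nitrogen bond forms, a carbon-oxygen bond forms, a carbon-nitrogen double bond becomes a single bond and a carbon-oxygen double bond becomes a single bond; the steps of its class, steps that start from one molecule, taken from two public data sets and computed anew, all share this pattern of bonds between the same elements. Of a structure only the changing bonds, and which of them have an atom in common, decide on membership; 8 non-hydrogen atoms is the largest member's size.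

The reactant is the formate ester of acetone oxime, an open chain in which the linking oxygen joins the oxime nitrogen N5 to the carbonyl carbon C3. Each of the two double bonds gives one atom to each new bond. C3-N5 forms between the carbonyl carbon and the oxime nitrogen, and C9-O4 forms between the oxime carbon and the carbonyl oxygen. C3-O4 and C9-N5 each drop to a single bond. At the saddle point the reacting atoms C3, O4, C9 and N5 make a ring of four atoms. The product `C[C:9]1(C)[O:4][C@H:3]2O[N:5]21` has two fused rings: a four-membered ring of C9, O4, C3 and N5 shares its C3-N5 edge with a three-membered ring of C3, N5 and the linking oxygen. C9 now bears its two methyl groups, O4 and N5; C3 bears its hydrogen, O4, N5 and the linking oxygen; N5 bears C9, C3 and the linking oxygen.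

Counted from the minimum at the reactant end of the path: electronic energies, gas phase, geometries from B3LYP-D3(BJ)/def2-SVP throughout. The barrier of this step: 66.2 kcal/mol at M06-2X/def2-TZVP; 64.5 kcal/mol at ωB97M-V/def2-TZVP; the move, -1.7 kcal/mol. Its class, 36 steps computed alike, has a median of -1.5 kcal/mol for that change, with eight of ten from -2.5 kcal/mol to -0.4 kcal/mol: this step lies inside that span. The rule to carry over to a next step of this class computed alike: barrier at M06-2X/def2-TZVP plus the class's median gives the barrier at ωB97M-V/def2-TZVP, within 1.1 kcal/mol for eight of ten or more of the steps counted. Two distances for this step: 1.7 kcal/mol between its barriers at M06-2X/def2-TZVP and at ωB97M-V/def2-TZVP as they stand, 0.2 kcal/mol once the median is added (64.7 kcal/mol): the latter is within the allowance. This step is one of the 36 steps counted.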